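Question: how high is the barrier of this step, how long are its two forming bonds at the transition state, and where does that transition state lie along the path?

The forecaster could see the structures, the bonds that change, the level and the medium, and it could see no number of the calculation. The step as drawn is `[CH2:3]=[CH:1][CH:6]=[CH2:4].O=[N+]([O-])[C:8]#[C:2]C(F)(F)F>>O=[N+]([O-])[C:8]1=[C:2](C(F)(F)F)[CH2:4][CH:6]=[CH:1][CH2:3]1`. As drawn, from left to right, this step is a Diels-Alder reaction with an alkyne as the dienophile. Partner A is `[CH2:3]=[CH:1][CH:6]=[CH2:4]`, which bears C1, C3, C4 and C6, and partner B is `O=[N+]([O-])[C:8]#[C:2]C(F)(F)F`, which bears C2 and C8. Reading the structures, C3 and C4 are the two methylene ends of partner A, C8 carries the nitro group and C2 carries the trifluoromethyl group. The bonds C3-C8 and C4-C2 form and close a ring of six atoms. C1-C6 rises to a double bond, while C3-C1 and C6-C4 each drop to a single bond. C8-C2 is drawn triple on the left and double on the right.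

The forecaster reasoned that the nitro and trifluoromethyl groups would lower the empty orbital of partner B strongly, and that the filled orbital of partner A would then interact well with it. It expected a barrier well under that of an unactivated alkyne, yet it also expected the alkyne to carry a somewhat higher intrinsic barrier than an alkene. The forecaster reasoned that bringing two molecules together would add a large entropic penalty to the free-energy barrier. The forecaster judged that these terms together would fix its figure for the barrier. The forecaster argued that the nitro group should be the stronger acceptor, and it mistook C8 for the more electrophilic alkyne carbon, which is in fact C2, the one farther from the nitro group. It expected C3-C8 to be the shorter of the two forming bonds at the transition state, and it expected C4-C2 to be the longer. The forecaster assumed that the asymmetry would arise from partner B alone, so the two lengths should stay close. The forecaster concluded that an activated alkyne and a reaction that releases free energy would give an early transition state.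

Now the calculation. The level is PBE0-D3(BJ)/def2-TZVP//B3LYP-D3(BJ)/def2-SVP in the gas phase, the energies are given in free energy (harmonic, 1 atm) and a barrier is counted from the separated molecules, unless something else is named. The calculation assigns the step a reaction energy of -69.9 kcal/mol at PBE0-D3(BJ)/def2-TZVP//B3LYP-D3(BJ)/def2-SVP in the gas phase, in free energy (harmonic, 1 atm), between the separate, relaxed molecules of the two sides. At the saddle point the electronic climb splits into distortion and interaction: the 10.1 kcal/mol of electronic energy to distort partner A, the 10.7 kcal/mol of electronic energy to distort partner B and the electronic interaction energy of -17.5 kcal/mol between them add up to the barrier of 3.3 kcal/mol in electronic energy above the separated molecules at B3LYP-D3(BJ)/def2-SVP in the gas phase. On the geometries optimised at B3LYP-D3(BJ)/def2-SVP, the saddle point's and those of the minima on both sides, the barrier in free energy (harmonic, 1 atm) above the separated molecules in the gas phase comes to 17.5 kcal/mol at B3LYP-D3(BJ)/def2-SVP, 24.9 kcal/mol at B3LYP/6-31G(d), 19.4 kcal/mol at M06-2X/6-31G(d), 16.9 kcal/mol at PBE0-D3(BJ)/def2-SVP and 18.8 kcal/mol at PBE0-D3(BJ)/def2-TZVP. The blind forecast of 22.0 kcal/mol for the barrier in free energy (harmonic, 1 atm) above the separated molecules at PBE0-D3(BJ)/def2-TZVP//B3LYP-D3(BJ)/def2-SVP in the gas phase lies 3.2 kcal/mol over the calculated value.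

Next, the two forming bonds. The optimised geometry has C3-C8 measuring 2.43 Å at the transition state. The forecast of 2.20 Å for C3-C8 is 0.23 Å shorter than the calculated value. The other forming bond comes out with C4-C2 measuring 2.39 Å. On that distance, the forecast of 2.30 Å for C4-C2 is 0.09 Å shorter than the calculated value and counts as a hit. Set side by side, C3-C8 at the transition state, 2.43 Å, is longer than C4-C2, 2.39 Å. The path carries them on to C3-C8 measuring 1.50 Å at the product end of the path and C4-C2 measuring 1.51 Å.

How far along the path does the saddle point stand? Bond orders are Wiberg bond orders in the IAO basis and charges are IAO charges, at B3LYP-D3(BJ)/def2-SVP. The forming bonds show a C3-C8 bond order of 0.19 at the transition state and a C4-C2 bond order of 0.22. Within partner A the geometry has a C1-C6 bond order of 1.25, a C3-C1 bond order of 1.66 and a C6-C4 bond order of 1.64. Partner B has a C8-C2 bond order of 2.47. C3-C8 has covered 18% of the way to its product bond order, and C4-C2 has covered 22% of the way to its product bond order. On average the two forming bonds stand at 20% of their change in bond order. Along the reaction coordinate, the path has a single stage. On the position of the transition state, the blind forecast that the transition state would be early holds: this is an early transition state.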